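What could a forecaster see here, and what lay out of reach? The forecaster could see the drawn structures and which bonds change, and it could see no number of the calculation. So the honest place to begin is the drawing. The step as drawn is `C[N:5]=[N+:4]=[N-:1].Brc1ccc(C[C:6]#[CH:9])cc1>>C[n:5]1[n:4][n:1][c:6](Cc2ccc(Br)cc2)[cH:9]1`. As drawn, from left to right, this step is a 1,3-dipolar cycloaddition of an azide to an alkyne. Partner A is `C[N:5]=[N+:4]=[N-:1]`, which bears N1, N4 and N5, and partner B is `[CH:9]#[C:6]Cc1ccc(Br)cc1`, which bears C6 and C9. N5 carries the methyl group, and N1 stands at the free end of the chain of three nitrogens, with N4 between them. C6 carries the benzyl group with bromine on its ring, and C9 carries only a hydrogen. Two bonds must form, N5-C9 and N1-C6. The product as drawn holds a five-membered ring.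

What can be reasoned from that much? The forecaster reasoned that neither partner was strongly polarized. It expected a weak frontier-orbital interaction in both directions. It inferred the height of the barrier from that weak interaction. The forecaster expected the cost of bringing two molecules together to add to the electronic barrier as well. For the geometry, the forecaster reasoned that C9 was the more accessible end of the alkyne. It thought that C9 was slightly more nucleophilic toward N5. The benzyl group on C6 should slow the approach at that end. The forecaster expected N5-C9 to be somewhat shorter than N1-C6 at the transition state. The forecaster pictured both partners as already bent at that point. It concluded that the transition state would be central.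

Each of these claims needs its own test, and the plainest test comes from the geometry. Where do the reacting atoms stand at the saddle point? The optimised structure has N5-C9 measuring 2.19 Å at the transition state, and the forecast of 2.15 Å for N5-C9 was 0.04 Å too short, which counts as a hit. At the opposite end of the ring being closed, the structure shows N1-C6 measuring 2.20 Å. The forecast of 2.25 Å for N1-C6 was 0.05 Å too long, which counts as a hit. Set side by side, N5-C9 at the transition state, 2.19 Å, and N1-C6, 2.20 Å, are about the same. How much distance is still to be covered? The path ends with N5-C9 measuring 1.36 Å at the product end of the path and N1-C6 measuring 1.37 Å.

A distance alone leaves open how much bonding is present, so a second measure is needed. Bond orders are Wiberg bond orders in the IAO basis and charges are IAO charges, at B3LYP-D3(BJ)/def2-SVP. Between the reacting atoms the calculation has an N5-C9 bond order of 0.28 at the transition state and an N1-C6 bond order of 0.28. Within the partners themselves it has an N5-N4 bond order of 1.48, an N4-N1 bond order of 2.10 and a C9-C6 bond order of 2.55. Those values mean little until they are set against the whole change from one end of the path to the other. How far have the new bonds come? N5-C9 stands at 22% of its change in bond order, and N1-C6 stands at 21% of its change in bond order. On average the two forming bonds stand at 21% of their change in bond order. At the transition state, N5-C9 and N1-C6 are about equally far along. Along the path the bonds change in one stage. The blind forecast that the transition state would be central does not hold: the transition state is early.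

That leaves the energy, and before any energy can be trusted its terms have to be fixed. Unless something else is named, an energy here is a free energy (harmonic, 1 atm) at B3LYP-D3(BJ)/def2-TZVP on geometries from B3LYP-D3(BJ)/def2-SVP in the gas phase and a barrier is counted from the separated molecules. What is the overall balance of the step? Between its two ends the calculation has a reaction energy that comes to -49.6 kcal/mol between the separate, relaxed molecules of the two sides, in free energy (harmonic, 1 atm) at B3LYP-D3(BJ)/def2-TZVP//B3LYP-D3(BJ)/def2-SVP in the gas phase. That balance leaves open what must be paid on the way, so the next question concerns the cost of reaching the saddle point. Each molecule has to change shape, and each change has a price. The electronic distortion energy of partner A at B3LYP-D3(BJ)/def2-SVP in the gas phase, 18.2 kcal/mol, is larger than that of partner B, 8.0 kcal/mol. Against those two prices stands an electronic interaction energy of -12.6 kcal/mol between the two distorted partners at the transition state at B3LYP-D3(BJ)/def2-SVP in the gas phase. Which frontier orbitals lie closer in energy across the pair? The gap from the HOMO of partner A to the LUMO of partner B at B3LYP-D3(BJ)/def2-SVP, 6.3 eV, is larger than the gap from the HOMO of partner B to the LUMO of partner A at B3LYP-D3(BJ)/def2-SVP, 5.9 eV. Do the three energy terms close the account? The 18.2 kcal/mol of electronic energy to distort partner A, the 8.0 kcal/mol of electronic energy to distort partner B and the electronic interaction energy of -12.6 kcal/mol between them add up to the barrier of 13.6 kcal/mol in electronic energy above the separated molecules at B3LYP-D3(BJ)/def2-SVP in the gas phase.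

One question remains, and it needs the height in free energy. The climb comes out as a barrier that comes to 30.9 kcal/mol above the separated molecules, in free energy (harmonic, 1 atm) at B3LYP-D3(BJ)/def2-TZVP//B3LYP-D3(BJ)/def2-SVP in the gas phase. The blind forecast of 26.0 kcal/mol for the barrier in free energy (harmonic, 1 atm) above the separated molecules at B3LYP-D3(BJ)/def2-TZVP//B3LYP-D3(BJ)/def2-SVP in the gas phase was 4.9 kcal/mol too low.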